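Read the drawing before asking for any energy: `CO/[CH:8]=[CH:2]/[CH:7]=[CH:9]/C.C[C:6]#[C:5]C#N>>CO[C@@H:8]1[CH:2]=[CH:7][C@H:9](C)[C:5](C#N)=[C:6]1C`. The diene runs through C8, C2, C7 and C9. C8 carries the methoxy group and C9 carries a methyl group. On the alkyne, C6 carries a methyl group and C5 the cyano group. Two bonds form, C9-C5 and C8-C6, and the drawn product has a ring of six atoms. In that ring C7-C2 rises to a double bond, C9-C7 and C2-C8 drop to single bonds, and C5-C6 drops to a double bond. The other member is `CC(=O)O/[CH:8]=[CH:2]/[CH:7]=[CH:9]/C.C[C:6]#[C:5]C#N>>CC(=O)O[C@H:8]1[CH:2]=[CH:7][C@@H:9](C)[C:5](C#N)=[C:6]1C`. It differs in one group, acetoxy in place of methoxy. That group sits directly on C8, an atom that gains a bond.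

What should such a change do? The forecaster reasoned that the cyano group would leave the alkyne electron-poor, and that the diene would supply the filled orbital. It reasoned that anything raising that orbital would lower the barrier. The forecaster expected the methoxy oxygen to push its lone pair freely into the diene. It reasoned that the acetoxy oxygen would share its lone pair with the carbonyl group and would donate less. The forecaster concluded that the methoxy member should have the lower barrier. The size of the gap was guessed as well.

Unless something else is named, barriers are counted from the separated molecules and given in electronic energy, in the gas phase, at ωB97M-V/def2-TZVP//B3LYP-D3(BJ)/def2-SVP. The blind forecast that the methoxy member would have the lower barrier does not hold: the barrier in electronic energy above the separated molecules at ωB97M-V/def2-TZVP//B3LYP-D3(BJ)/def2-SVP in the gas phase for the methoxy member, 21.9 kcal/mol, is higher than that for the acetoxy member, 20.7 kcal/mol. On the size of the gap, the blind forecast of 2.5 kcal/mol for the gap by which the methoxy member would lie below the other, both barriers taken in electronic energy above the separated molecules at ωB97M-V/def2-TZVP//B3LYP-D3(BJ)/def2-SVP in the gas phase, came out 3.7 kcal/mol too large.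

What, then, does exchanging the group on C8 do to the barrier? The barrier in electronic energy above the separated molecules at ωB97M-V/def2-TZVP//B3LYP-D3(BJ)/def2-SVP in the gas phase of the acetoxy member lies 1.2 kcal/mol below that of the methoxy member.

A barrier is one figure, and the structures at the transition state still have to be examined. The exchanged group stands on C8. The next bond to ask about is C8-C6. How long is it in each member? C8-C6 at the transition state of the acetoxy member, 2.16 Å, is shorter than that bond at the transition state of the methoxy member, 2.20 Å. Then comes the other new bond, C9-C5, at the end of the diene that carries the methyl group in both members. C9-C5 at the transition state of the acetoxy member, 2.46 Å, is longer than that bond at the transition state of the methoxy member, 2.36 Å. How do the two distances compare within one member? C9-C5 at the transition state of the methoxy member, 2.36 Å, is longer than C8-C6, 2.20 Å, and C9-C5 at the transition state of the acetoxy member, 2.46 Å, is longer than C8-C6, 2.16 Å.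

Lengths are one measure, so what of the bond orders? The bond orders are of Wiberg's kind, in the IAO basis, at B3LYP-D3(BJ)/def2-SVP. The two members are about the same in the share of its change in bond order that C9-C5 has made and the share of its change in bond order that C8-C6 has made, all at the transition state. Where on the path do the two transition states stand? The transition state is early in both members. And where does each path end, once the ring is closed? The reaction energy in electronic energy between the separate, relaxed molecules of the two sides at ωB97M-V/def2-TZVP//B3LYP-D3(BJ)/def2-SVP in the gas phase for the methoxy member, -58.4 kcal/mol, is higher than that for the acetoxy member, -61.8 kcal/mol.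

Does the C9-C5 distance at the transition state go along with the barrier here?

In this pair the lower barrier in electronic energy above the separated molecules at ωB97M-V/def2-TZVP//B3LYP-D3(BJ)/def2-SVP in the gas phase goes with the longer C9-C5 distance at the transition state.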